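Question: what does the step `O=C[C@@:4]1(C(F)(F)F)[CH2:7][C:2](=O)[O:5]1>>O=C[C:4](C(F)(F)F)=[CH2:7].O=[C:2]=[O:5]` do to its bonds, and how high is its barrier?

Answer: C4 carries a formyl group and a trifluoromethyl group, and its two remaining bonds go to the ring atoms O5 and C7. C7 is a methylene group that joins C4 to C2. C2 is the carbonyl carbon, bonded to C7, to O5 and to the exocyclic carbonyl oxygen. O5 is the ring oxygen and links C2 back to C4. The reactant `O=C[C@@]1(C(F)(F)F)CC(=O)O1` is thus a lactone with a ring of four atoms, three carbons and one oxygen.

On the product side stand `[CH2:7]=[C:4](C=O)C(F)(F)F` and `O=[C:2]=[O:5]`. The alkene carries the formyl and trifluoromethyl groups on C4, and C7 is its methylene end. The remaining product is carbon dioxide, built from C2, O5 and the exocyclic carbonyl oxygen.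

Setting the two sides against each other gives the changes in bonding. C7-C2 breaks. C4-O5 breaks. C7-C4 rises to a double bond. O5-C2 rises to a double bond. All four ring bonds therefore change: two are lost and two gain double-bond character, so the ring comes apart into two molecules. The formyl and trifluoromethyl groups stay on C4, and the exocyclic oxygen stays on C2. In the transition state of this step, the formyl group is s-cis to the forming C7-C4 double bond. What remains to be answered is the height of the barrier.

Each number in a solvent rests on single points at the gas-phase geometries, in electronic energy at B3LYP-D3(BJ)/def2-SVP, and is set against the gas phase; the barrier is counted from the minimum at the reactant end of the path; up to 0.5 kcal/mol counts as about the same. The calculation gives this step a barrier of 40.6 kcal/mol in the gas phase. For acetonitrile, the conductor-like model raises the barrier by 0.2 kcal/mol; SMD raises it by 0.1 kcal/mol: both count as about the same as in the gas phase. For toluene, the conductor-like model raises the barrier by 0.2 kcal/mol; SMD raises it by 0.1 kcal/mol: both count as about the same as in the gas phase. In the conductor-like model the barrier comes out about the same in acetonitrile and in toluene: 0.0 kcal/mol apart. By charge is meant the IAO charge. The labelled atoms are the ring atoms C4, C7, C2 and O5 as drawn: C7-C2 and C4-O5 break, and C7-C4 and O5-C2 rise to double bonds. Signs aside, the labelled atoms bear 0.22 e more charge at the transition state than at the reactant end of the path. In every 100 steps computed alike whose labelled atoms bear over 0.10 e more charge, signs aside, at the transition state, acetonitrile in the conductor-like model lowers the barrier in 71, raises it in 9 and leaves it about the same in 20: this step belongs to the 20 with about the same barrier; in SMD acetonitrile leaves this step's barrier about the same.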